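Student: How do I get from this drawing to the barrier of the step, and what margin do I keep on a further step of its class?

Tutor: Begin with the groups at the reacting atoms in `C[C:8]#[N+:5][N-:4]/[C:3](C)=[N:9]/c1cc(F)cc(F)c1>>C[c:8]1[n:5][n:4][c:3](C)[n:9]1-c1cc(F)cc(F)c1`: C8 carries a methyl group, C3 carries a methyl group, and N9 carries a phenyl ring with a fluorine atom at each meta position. As drawn, from left to right, this step is a ring closure of an N-imidoyl nitrile imine to a 4H-1,2,4-triazole. Now follow the open chain of the reactant from one end to the other. C8 is joined to N5 by a triple bond. N5 bears the formal positive charge and is bonded to N4, which bears the formal negative charge. N4 is joined to C3 by a single bond, and C3 is joined to N9 by a double bond. C8 and N9 are the two ends of this chain, and C8-N9 forms between them as the one new bond. Around the chain, C8-N5 drops from a triple to a double bond, N4-C3 rises to a double bond, and C3-N9 drops to a single bond. What is new in the product is a neutral five-membered ring in which both formal charges are gone. N9 now bears three single bonds, to C8, to C3 and to the fluorinated phenyl ring.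

B3LYP-D3(BJ)/def2-SVP, gas phase, for energies, geometries and harmonic frequencies alike; in this class one molecule passes through the saddle point, and both barriers count from the reactant at its lowest located minimum. At absolute zero the vibrations still hold energy, the zero-point energy; its change up to the saddle point corrects the electronic barrier. A correction of -0.5 kcal/mol leads from this step's barrier of 5.4 kcal/mol in electronic energy to 4.9 kcal/mol with zero-point energy. 33 of this class's steps give a median correction of -0.5 kcal/mol; their middle four fifths span -0.7 kcal/mol to -0.4 kcal/mol; the step told here lies inside that range. For a further step of the class: its electronic barrier less 0.5 kcal/mol, margin 0.2 kcal/mol: enough in at least four of five counted steps. On this step the rule predicts 4.9 kcal/mol, the calculation finds 4.9 kcal/mol, 0.0 kcal/mol away, inside the margin.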